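Start with what sits around the reacting atoms. The first partner, `O=C1CC[N+:3](=[CH2:7])[N-:4]1`, is a five-membered ring with two nitrogens side by side and a carbonyl group. N3 carries the positive charge and a double bond out of the ring to C7, a methylene carbon. N4 carries the negative charge and sits directly on the carbonyl carbon. Between N3 and that carbonyl carbon run two methylene groups. The second partner, `C1CC([CH:9]=[CH2:8])C1`, is an alkene with a four-membered ring on it. C8 is the bare methylene end of the double bond. C9 carries one hydrogen and the cyclobutyl group.

The step as drawn is `O=C1CC[N+:3](=[CH2:7])[N-:4]1.C1CC([CH:9]=[CH2:8])C1>>O=C1CC[N:3]2[CH2:7][C@@H:9](C3CCC3)[CH2:8][N:4]12`. The step drawn here, read from left to right, is a 1,3-dipolar cycloaddition of an azomethine imine to an alkene. Two bonds form: C7-C9 and N4-C8. C7-N3 drops to a single bond and C9-C8 drops to a single bond. The drawing joins the substituted alkene carbon C9 to the methylene carbon C7, and the bare end C8 to N4. In the product C7 stands between N3 and C9, C8 stands between C9 and N4, and C9 keeps its cyclobutyl group and its hydrogen. The drawn product has two five-membered rings sharing one edge, and it carries no formal charges.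

Now to the calculation. The level is B3LYP-D3(BJ)/def2-SVP in the gas phase, the energies are given in electronic energy and a barrier is counted from the complex of the two partners, unless something else is named. Bond orders are Wiberg bond orders in the IAO basis. The atoms to watch are C7 with C9 and N4 with C8: the point at 25% of the stretch of the path in which the bonds change has an electronic energy at B3LYP-D3(BJ)/def2-SVP in the gas phase of 9.5 kcal/mol above the complex of the two partners, with 2.52 Å for C7-C9 (bond order 0.13), 2.49 Å for N4-C8 (0.11).

Where does the transition state lie? The transition state lies at 48% of the stretch of the path in which the bonds change. How high is the climb to it? The calculation gives a barrier that comes to 13.7 kcal/mol in electronic energy above the complex of the two partners at B3LYP-D3(BJ)/def2-SVP in the gas phase. Beside it stands a barrier that comes to 16.2 kcal/mol in electronic energy above the complex of the two partners at ωB97M-V/def2-TZVP//B3LYP-D3(BJ)/def2-SVP in the gas phase. Is this transition state early or late? At the transition state the two forming bonds stand, on average, at 36% of their change in bond order; under 40% counts as early and over 60% as late, so it is early; the per cent of the stretch measures something else, the place on the way. The shape of this transition state is exo. The path has a single stage.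

Turn again to C7 with C9 and N4 with C8: the point at 98% of the stretch of the path in which the bonds change has an electronic energy at B3LYP-D3(BJ)/def2-SVP in the gas phase of 19.6 kcal/mol below the complex of the two partners, with 1.58 Å for C7-C9 (bond order 0.95), 1.60 Å for N4-C8 (0.90). From the point at 98% of that stretch the energy has 15.1 kcal/mol yet to fall to the minimum at the product end of the path. The step has a reaction energy that comes to -34.7 kcal/mol in electronic energy between the minima at the two ends of the path at B3LYP-D3(BJ)/def2-SVP in the gas phase.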